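Which bonds have to be made, and which have to change, in `N#CC[N:2]=[N+:9]=[N-:5].CCO[CH:4]=[C:7](C)C>>CCO[C@H:4]1[N:5]=[N:9][N:2](CC#N)[C:7]1(C)C`? N2-C7 and N5-C4 have to form, and none has to break outright. C7-C4 drops to a single bond, and N2-N9 drops to a single bond as well. The product holds a ring of five atoms, with the ethoxy group on C4, two methyl groups on C7 and the cyanomethyl group on N2. The step drawn here, read from left to right, is a 1,3-dipolar cycloaddition of an azide to an alkene.

How high is the hill that these changes have to cross? The question sounds simple, yet it stays open until several things are settled. Which kind of energy is meant? Counted from where? With which method? Is there one barrier, or several for one and the same saddle point? A sceptic wants the convention ahead of any figure. Here, unless the sentence names something else, read every energy as electronic energy at ωB97M-V/def2-TZVP on geometries from B3LYP-D3(BJ)/def2-SVP in the gas phase and every barrier as measured from the separated molecules. On that convention the calculation finds a barrier that comes to 20.6 kcal/mol in electronic energy above the separated molecules at ωB97M-V/def2-TZVP//B3LYP-D3(BJ)/def2-SVP in the gas phase.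

That figure is a bare electronic energy. What happens once vibrations enter? Zero-point energy included, the calculation arrives at a barrier that comes to 21.5 kcal/mol in electronic energy with zero-point energy above the separated molecules at ωB97M-V/def2-TZVP//B3LYP-D3(BJ)/def2-SVP in the gas phase. Is enthalpy any different? The saddle point here has a barrier that comes to 21.0 kcal/mol in enthalpy above the separated molecules at ωB97M-V/def2-TZVP//B3LYP-D3(BJ)/def2-SVP in the gas phase.

What, then, is being asked for when a free energy is quoted? The free energy of activation is the free energy of the saddle point, with its reaction mode left out, minus that of the separated molecules at the chosen temperature and standard state. For this step the calculation reports a barrier that comes to 34.6 kcal/mol in free energy (harmonic, 1 atm) above the separated molecules at ωB97M-V/def2-TZVP//B3LYP-D3(BJ)/def2-SVP in the gas phase. That number rests on assumptions of its own, and each of them can be questioned. What if the low modes get separate treatment? Treated so, the step has a barrier that comes to 35.3 kcal/mol in free energy (low modes after Grimme, 1 atm) above the separated molecules at ωB97M-V/def2-TZVP//B3LYP-D3(BJ)/def2-SVP in the gas phase. And what if the standard state changes? The step then shows a barrier that comes to 32.7 kcal/mol in free energy (harmonic, 1 M) above the separated molecules at ωB97M-V/def2-TZVP//B3LYP-D3(BJ)/def2-SVP in the gas phase. Both changes at once yield a barrier that comes to 33.4 kcal/mol in free energy (low modes after Grimme, 1 M) above the separated molecules at ωB97M-V/def2-TZVP//B3LYP-D3(BJ)/def2-SVP in the gas phase.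

Does another method give the same saddle point the same height? The barrier in electronic energy above the separated molecules in the gas phase, always with the saddle point and the minima on both sides as optimised at B3LYP-D3(BJ)/def2-SVP, comes to 13.2 kcal/mol at B3LYP-D3(BJ)/def2-SVP, 17.3 kcal/mol at B3LYP-D3(BJ)/def2-TZVP, 19.1 kcal/mol at M06-2X/6-311+G(d,p), 18.2 kcal/mol at M06-2X/6-31G(d) and 20.6 kcal/mol at ωB97M-V/def2-TZVP. How far does each alternative stand from the geometries' own level? Taking them in turn, set against B3LYP-D3(BJ)/def2-SVP, B3LYP-D3(BJ)/def2-TZVP//B3LYP-D3(BJ)/def2-SVP raises the barrier, counted from the separated molecules, by 4.1 kcal/mol; both barriers are in electronic energy in the gas phase. Next, set against B3LYP-D3(BJ)/def2-SVP, M06-2X/6-311+G(d,p)//B3LYP-D3(BJ)/def2-SVP raises the barrier, counted from the separated molecules, by 5.9 kcal/mol; both barriers are in electronic energy in the gas phase. Last, set against B3LYP-D3(BJ)/def2-SVP, M06-2X/6-31G(d)//B3LYP-D3(BJ)/def2-SVP raises the barrier, counted from the separated molecules, by 5.0 kcal/mol; both barriers are in electronic energy in the gas phase.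

One question remains: where does the step lead once the saddle point is crossed? The path shows a reaction energy that comes to -22.8 kcal/mol in electronic energy between the minima at the two ends of the path at B3LYP-D3(BJ)/def2-SVP in the gas phase. The step has a reaction energy that comes to -27.7 kcal/mol in electronic energy between the minima at the two ends of the path at ωB97M-V/def2-TZVP//B3LYP-D3(BJ)/def2-SVP in the gas phase.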